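The groups at the reacting atoms can be read off the reaction as drawn, `COC(OC)c1cc[c:6](-[c:5]2[n:2][o:3][c:8](=O)[o:1]2)cn1>>COC(OC)c1cc[c:6]([N:2]=[C:5]=[O:1])cn1.O=[C:8]=[O:3]`.

The step drawn here, read from left to right, is a loss of carbon dioxide from a dioxazolone to an isocyanate (the Lossen type).

The reactant, `COC(OC)c1ccc(-c2noc(=O)o2)cn1`, is a pyridine with two substituents. One is a dimethoxymethyl group, a carbon bearing two methoxy groups and a hydrogen, attached to a ring carbon next to the pyridine nitrogen. The other is a dioxazolone, a five-membered ring of two carbons, two oxygens and one nitrogen.

The pyridine carbon that carries this ring is C6, and it has a ring carbon on either side; one of these two neighbours is bonded to the pyridine nitrogen. C6 is bonded to C5 of the dioxazolone. C5 has N2 and O1 as its ring neighbours, and it is joined to N2 by a double bond as drawn. O3 links N2 to C8, and C8 is bonded to O1 and also carries a doubly bonded oxygen. N2, O3 and O1 carry nothing beyond their ring neighbours.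

The product side holds two separate molecules. One is the isocyanate `COC(OC)c1cc[c:6]([N:2]=[C:5]=[O:1])cn1`, in which C6 bears the chain of N2, C5 and O1. The other is carbon dioxide, `O=[C:8]=[O:3]`, which contains C8, O3 and the doubly bonded oxygen of the reactant.

C6-N2 is a new bond. C6-C5, N2-O3 and C8-O1 are lost. C5-O1 rises to a double bond. O3-C8 rises to a double bond.

The geometries come from B3LYP-D3(BJ)/def2-SVP and stay the same at both levels; electronic energies in the gas phase are used throughout; each reaction energy is taken between the separate, relaxed molecules of the two sides.

At B3LYP/def2-SVP this step's reaction energy is -44.6 kcal/mol; at B3LYP-D3(BJ)/def2-SVP it is -41.7 kcal/mol; that is a shift of +2.9 kcal/mol.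

For this class (256 counted steps), the median shift is +3.5 kcal/mol, with eight of ten between +3.2 kcal/mol and +4.2 kcal/mol; this step, one of those counted, lies under that span.

For a further step of this class, the class's rule gives that step's reaction energy at B3LYP-D3(BJ)/def2-SVP as the one at B3LYP/def2-SVP plus 3.5 kcal/mol, give or take 0.7 kcal/mol, that span's farthest reach from its median; the margin tells how well the one level can stand in for the other in this class, not how accurate either is.

This step by the rule: -44.6 kcal/mol plus 3.5 kcal/mol comes to -41.1 kcal/mol; the calculation at B3LYP-D3(BJ)/def2-SVP has -41.7 kcal/mol; the difference, 0.6 kcal/mol, is inside the margin; since the margin is the span's longer side, a step beyond the end nearer the median can still lie inside it.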